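The drawing comes first: `CC1=CC[C@H]2C(C)(C)CCC[C@]2(C)[C@H]1C[C@H](Cc1ccccc1)[OH:1].CC(C)[C:4](=O)[n+:7]1ccc(N2CCCC2)cc1.CC(C)[C:3](=O)[O-:2]>>CC1=CC[C@H]2C(C)(C)CCC[C@]2(C)[C@H]1C[C@H](Cc1ccccc1)[O:1][C:4](=O)C(C)C.CC(C)[C:3](=O)[OH:2].c1c[n:7]ccc1N1CCCC1`. On the left stand three partners. The substrate carries a secondary alcohol, with O1 bonded to H1, on a carbon that also bears a benzyl group. The isobutyryl pyrrolidinopyridinium has its acyl carbon C4 bonded to the ring nitrogen N7, which bears the formal positive charge. The isobutyrate has its carboxylate carbon C3 bonded to O2, and O2 bears the formal negative charge. On the right, the ester has O1 bonded to C4, the acid has the former H1 on O2, and N7 is a neutral ring nitrogen. Reading across the arrow, O1-C4 and H1-O2 form, while C4-N7 and O1-H1 break.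

In kind, the step is an acyl transfer from an acyl pyridinium ion to an alcohol, with a carboxylate taking the proton.

The forecaster saw the drawings, the bonds that change, the method and the questions, and no number. The forecaster expected the carboxylate to be held against the positively charged acylpyridinium in a tight ion pair. It reasoned that this strong electrostatic stabilization would be partly lost because charge would be neutralized only late. The forecaster thought the pyrrolidino donor would make the acyl carbon less electrophilic than in a simple pyridinium. It reasoned that the isopropyl branch at C4 and the secondary carbinol would add a cost on approaching a tetrahedral geometry. These factors should raise the barrier. In the gas phase a bare carboxylate should be a very strong base, and that should lower it. The forecaster judged the balance and named a figure for the barrier.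

The forecaster expected the new O1-C4 bond to be well advanced but long at the transition state. It reasoned that the carbonyl carbon would be pyramidalizing there and that alkoxide character would develop only as the proton left. The forecaster expected the proton to be in flight and the strongly basic carboxylate to pull it beyond the early stage. The O1-H1 bond should then be stretched clearly beyond a normal hydroxyl length, with the proton not fully on O2.

The source of the structures and energies is the neural network potential OrbMol v2. The potential mimics ωB97M-V with def2-TZVPD. Each electronic energy includes a correction from a small network taught on like steps at the potential's target DFT level. The zero is the path's first minimum, with gas-phase electronic energy; in that minimum the molecules form one complex.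

How high is the step? The calculation puts before it an 11.8 kcal/mol barrier. The blind forecast of 13.0 kcal/mol for the barrier proved 1.2 kcal/mol too high. For the overall step, the numbers show an energy change of -11.6 kcal/mol between the path's two minima, with the products together as one complex. The start is one located arrangement of the partners, in one conformer, which need not be the lowest.

Now the bonds themselves. The ester in the product has an O1-C4 length of 1.36 Å at the product end, and the saddle point shows an O1-C4 length of 1.92 Å in the transition state. The guess of 1.75 Å for O1-C4 lay 0.17 Å too short. Wiberg bond orders stem from GFN2-xTB. For this new contact the saddle point has O1-C4 with a bond order of 0.34 in the transition structure.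

On the pyridine side, the optimised structures show a C4-N7 length of 1.47 Å at the reactant end of the path and C4-N7 at 1.54 Å at the transition state. The same bond appears with C4-N7 with a bond order of 0.80. Inside the carboxylate, the saddle point has C3-O2 with a bond order of 1.31.

For the proton's new partner, the acid in the product has H1-O2 measuring 0.98 Å at the path's end, and the saddle point shows H1-O2 at 1.35 Å in the transition structure. That contact comes with H1-O2 with a bond order of 0.28.

The bond that gives up the proton appears with O1-H1 with a bond order of 0.55. Its lengths are O1-H1 at 1.00 Å in the path's first minimum and O1-H1 at 1.09 Å at the saddle point. The forecast of 1.20 Å for O1-H1 lay 0.11 Å too long. Zero-point energy is left out of the electronic energies, while a hydrogen moves in this step. The drawing leaves out a hydrogen bond from H1 to a carboxylate oxygen of the isobutyrate (one bond from C3), present at the start. The path ends with the pyridine off the carbon, and a shallow adduct in between cannot be ruled out at the reference level.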